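What exactly changes, atom by atom, when these two small molecules combine, and how does the calculation treat the step?

Good question; take the groups at the reacting atoms as drawn, and keep the whole step in view: `FC(F)(F)[C:1]([CH:6]=[CH2:7])=[O:4].C[C:8]1=[CH:5]C1>>C[C@:8]12C[C@H:5]1[O:4][C:1](C(F)(F)F)=[CH:6][CH2:7]2`. The step drawn here, read from left to right, is a hetero-Diels-Alder reaction of a heterodiene with an alkene.

The heterodiene, `[CH2:7]=[CH:6][C:1](=[O:4])C(F)(F)F`, is a ketone. Its carbonyl carbon C1 bears the trifluoromethyl group and is double-bonded to O4 on one side; on the other it is joined to the vinyl group, with C6 carrying one hydrogen and C7 a methylene end. The alkene, `C[C:8]1=[CH:5]C1`, is a cyclopropene: its double bond C8-C5 lies in a three-membered ring, with a methyl group on C8, one hydrogen on C5, and a methylene as the third ring atom.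

On the product side stands the one molecule `C[C@@:8]12[CH2:7][CH:6]=[C:1](C(F)(F)F)[O:4][C@@H:5]1C2`. Two bonds are new: C7-C8 forms between the methylene end and the methyl-bearing ring carbon, and O4-C5 forms between the oxygen and the ring carbon with the hydrogen. C1-O4 drops to a single bond, C7-C6 drops to a single bond, and C8-C5 drops to a single bond, while C6-C1 rises to a double bond. The product's new six-membered ring holds O4 and shares C8-C5 with the three-membered ring.

The energies are electronic, in the gas phase; a reaction energy is the difference between the separate, relaxed molecules of the two sides; one set of geometries, optimised at B3LYP-D3(BJ)/def2-SVP, serves both levels. From B3LYP/def2-SVP to B3LYP-D3(BJ)/def2-SVP this step's reaction energy goes from -50.3 kcal/mol to -57.1 kcal/mol, a shift of -6.8 kcal/mol. In this class, with 174 steps counted, the shift has its median at -6.8 kcal/mol; -8.8 kcal/mol to -5.6 kcal/mol holds eight of ten; this step is not among those counted; it lies inside that span. As to a further step of the class, the reaction energy at B3LYP-D3(BJ)/def2-SVP is estimated as the one at B3LYP/def2-SVP less 6.8 kcal/mol, with a margin of 2.0 kcal/mol, that span's farthest reach from its median; the margin tells how well the one level can stand in for the other in this class, not how accurate either is. Worked on this step, -50.3 kcal/mol less 6.8 kcal/mol makes -57.1 kcal/mol: the value at B3LYP-D3(BJ)/def2-SVP, to the tenth.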